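Look at the groups on the reacting atoms in this drawing: `F[C:7]F.O=C(C(F)(F)F)[C:1]1=[CH:4]CCC1>>O=C(C(F)(F)F)[C@@:1]12CCC[C@@H:4]1[C:7]2(F)F`. The step drawn here, read from left to right, is an addition of a singlet carbene to an alkene (cyclopropanation).

What sits on C7? Two fluorines and nothing else: `F[C:7]F` is a carbon with two bonds, and C7 is the atom that the step joins to the alkene. Now take the other molecule, `O=C(C(F)(F)F)[C:1]1=[CH:4]CCC1`. Its double bond, C1-C4, lies in a five-membered ring. Are the two ends of that bond alike? They are not. C4 bears one hydrogen. C1 bears none; it carries a ketone carbonyl group, and the carbonyl carbon in turn carries a trifluoromethyl group.

What stands on the product side? One molecule, `O=C(C(F)(F)F)[C@@:1]12CCC[C@@H:4]1[C:7]2(F)F`. Which bonds are new? C7-C1 forms and C7-C4 forms: two bonds, both from the same carbon. And what is gone? The second bond between C1 and C4: C1-C4 drops to a single bond. The atoms C1, C4 and C7 now make a three-membered ring, and this ring shares C1-C4 with the five-membered ring. What else can you read off the product? C1 and C4 are both stereocentres, each drawn with a defined configuration.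

Throughout this class two molecules become one; geometries, harmonic frequencies and energies are all computed at B3LYP-D3(BJ)/def2-SVP in the gas phase; each reaction energy is the difference between the separate, relaxed molecules of the two sides: what the product side has, less what the reactant side has. This step has an electronic reaction energy of -52.1 kcal/mol; with zero-point energy it stands at -47.9 kcal/mol: a correction of +4.2 kcal/mol. The correction is a change in zero-point energy, the energy that every vibration keeps even at absolute zero: where two molecules join, part of their translation and rotation turns into new vibrations, which add to the product side's zero-point energy. Whatever the class, over 22,029 computed steps in which two molecules become one, the largest with 28 non-hydrogen atoms, the corrections centre on a median of +4.5 kcal/mol, with four in five between +3.4 kcal/mol and +5.6 kcal/mol; where no class is known, add 4.5 kcal/mol to the electronic reaction energy and keep a margin of 1.1 kcal/mol. That count is mostly of cycloadditions, though, and a whole class of any kind can lie outside its margin. For the 134 steps counted in this class alone the correction has a median of +4.0 kcal/mol and spans +3.6 kcal/mol to +4.3 kcal/mol in four cases of five; the step told here stands inside that range. Knowing the class sharpens the estimate: add 4.0 kcal/mol to the electronic reaction energy of a further step to reach the one with zero-point energy, margin 0.4 kcal/mol, as far as that range reaches from the median; neither margin says how accurate a reaction energy is at this level: each measures the spread of the correction. Worked on this step, the rule by the count of molecules gives -47.6 kcal/mol; computed: -47.9 kcal/mol; 0.3 kcal/mol apart, inside the count's margin of 1.1 kcal/mol. Worked with the class's median, -52.1 kcal/mol plus 4.0 kcal/mol comes to -48.1 kcal/mol, 0.2 kcal/mol from the computed -47.9 kcal/mol, inside the class's margin of 0.4 kcal/mol; of the two the class's rule lands nearer.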